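Let us put the step on the board: `O=[C:2]1[CH:1]=[C:6](Cl)[C@@H:8]1c1ccco1>>O=[C:2]=[CH:1]/[C:6](Cl)=[CH:8]/c1ccco1`. On the left we have a four-membered ring carrying a carbonyl group. C2 is the carbonyl carbon. C1, next to it, bears one hydrogen, C6 bears the chlorine, and C8 bears one hydrogen and a furyl ring. C8 is joined to both C2 and C6, and the ring double bond runs between C1 and C6. Reading across to the right, C2-C8 breaks, C2-C1 rises to a double bond, C6-C8 rises to a double bond and C1-C6 drops to a single bond. The open chain has a ketene at C2 and C1, with the chlorine still on C6 and the furyl ring still on C8. The step drawn here, read from left to right, is an electrocyclic ring opening of a cyclobutenone to a vinylketene.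

What would we make of this from the drawing alone? The forecaster reasoned that the furyl ring on C8 should begin to conjugate with the developing C6-C8 double bond. It reasoned that this conjugation would lower both the barrier and the reaction energy relative to an unsubstituted cyclobutenone. The forecaster argued that a vinylketene should be intrinsically less stable than a cyclobutenone. It reasoned, mistakenly, that a carbonyl pi bond would be exchanged for a weaker cumulated ketene bond; in fact the carbonyl pi bond is kept, and it is the C2-C8 sigma bond that is traded for a new carbon-carbon pi bond. The forecaster concluded that the furyl group should pull the opening close to thermoneutral, but that it would stay a little endothermic. The barrier was expected to sit below that of the bare ring.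

Before we place any energy, a convention: unless something else is named, an energy here is an electronic energy at ωB97M-V/def2-TZVP on geometries from B3LYP-D3(BJ)/def2-SVP in the gas phase, and a barrier is counted from the minimum at the reactant end of the path. One saddle point can carry several correct numbers, so we go through them in turn. We start from the bare electronic energy, where the calculation finds a barrier in electronic energy above the minimum at the reactant end of the path at ωB97M-V/def2-TZVP//B3LYP-D3(BJ)/def2-SVP in the gas phase that comes to 22.1 kcal/mol. The blind forecast of 27.0 kcal/mol for the barrier in electronic energy above the minimum at the reactant end of the path at ωB97M-V/def2-TZVP//B3LYP-D3(BJ)/def2-SVP in the gas phase lies 4.9 kcal/mol over the calculated value.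

Next on the board comes a barrier in electronic energy with zero-point energy above the minimum at the reactant end of the path at ωB97M-V/def2-TZVP//B3LYP-D3(BJ)/def2-SVP in the gas phase that comes to 20.5 kcal/mol. The enthalpy of activation is the difference in heat content between the saddle point and the reactant minimum, with vibrational and thermal motion counted in. For that quantity we write down a barrier in enthalpy above the minimum at the reactant end of the path at ωB97M-V/def2-TZVP//B3LYP-D3(BJ)/def2-SVP in the gas phase that comes to 20.5 kcal/mol. Turning to free energy, we write a barrier in free energy (harmonic, 1 atm) above the minimum at the reactant end of the path at ωB97M-V/def2-TZVP//B3LYP-D3(BJ)/def2-SVP in the gas phase that comes to 20.9 kcal/mol. A separate treatment of the low modes brings us to a barrier in free energy (low modes after Grimme, 1 atm) above the minimum at the reactant end of the path at ωB97M-V/def2-TZVP//B3LYP-D3(BJ)/def2-SVP in the gas phase that comes to 20.7 kcal/mol. The standard state enters at the end: the harmonic treatment carries a barrier in free energy (harmonic, 1 M) above the minimum at the reactant end of the path at ωB97M-V/def2-TZVP//B3LYP-D3(BJ)/def2-SVP in the gas phase that comes to 20.9 kcal/mol, and the low-mode treatment carries a barrier in free energy (low modes after Grimme, 1 M) above the minimum at the reactant end of the path at ωB97M-V/def2-TZVP//B3LYP-D3(BJ)/def2-SVP in the gas phase that comes to 20.7 kcal/mol.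

The step ends with a -3.2 kcal/mol reaction energy in electronic energy between the minima at the two ends of the path at ωB97M-V/def2-TZVP//B3LYP-D3(BJ)/def2-SVP in the gas phase. On the product side, the blind forecast of 3.0 kcal/mol for the reaction energy in electronic energy between the minima at the two ends of the path at ωB97M-V/def2-TZVP//B3LYP-D3(BJ)/def2-SVP in the gas phase lies 6.2 kcal/mol over the calculated value. We also note a -7.5 kcal/mol reaction energy in electronic energy between the minima at the two ends of the path at B3LYP-D3(BJ)/def2-SVP in the gas phase.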